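`C[C@H:7]1[CH:3]=[C:5](C=O)[CH2:1][C:4]1=[O:2]>>C/[CH:7]=[CH:3]/[C:5](C=O)=[CH2:1].[C-:4]#[O+:2]`

`C[C:5]1=[CH:3][C@H:7](C)[C:4](=[O:2])[CH2:1]1>>C[C:5](/[CH:3]=[CH:7]/C)=[CH2:1].[C-:4]#[O+:2]`

The two reactions shown share their class: either one, taken from left to right as drawn, is a cheletropic loss of carbon monoxide from a cyclic ketone to a diene.

Same in the formyl member and the methyl member: one cyclic ketone on the left-hand side, with a five-membered ring. The right-hand side holds two molecules, an open-chain diene and carbon monoxide. Ring atoms in order: C4, C1, C5, C3, C7, with C4 carrying O2. Gone on the right-hand side: C7-C4 and C1-C4, so C4 and O2 leave the ring as carbon monoxide. New on the right-hand side: C7-C3 rises to a double bond, C5-C1 rises to a double bond, C3-C5 drops to a single bond, and C4-O2 is a triple bond in place of a double bond. The one changed group sits on C5: a formyl group in the formyl member, a methyl group in the methyl member. It stays on C5 on both sides, directly on an atom whose bonds change. In the ring, C5 is bonded to C1 and C3, with C1 between it and C4. In the diene, C5 joins C3 and the methylene end C1.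

Neither the kind of energy nor the medium changes: each number is an electronic reaction energy in the gas phase; either member's reaction energy is a difference between the separate, relaxed molecules of the two sides: right-hand side less left-hand side; reactants and products keep the structures optimised at B3LYP-D3(BJ)/def2-SVP, at whichever level their energy is computed; lower means further towards the negative; at 1.0 kcal/mol or less apart, two reaction energies are too close to call.

The reaction energies at B3LYP-D3(BJ)/def2-SVP are 28.5 kcal/mol (the formyl member) and 28.1 kcal/mol (the methyl member): too close to call, the difference being 0.4 kcal/mol.

At B3LYP-D3(BJ)/def2-TZVP the formyl member shows a reaction energy of 22.8 kcal/mol, the methyl member one of 21.6 kcal/mol; the two differ by 1.2 kcal/mol, with the methyl member the lower.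

The methyl member's reaction energy less the formyl member's equals the energy of an exchange on paper, in which the methyl member's reaction runs forwards and the formyl member's backwards.

On going from B3LYP-D3(BJ)/def2-SVP to B3LYP-D3(BJ)/def2-TZVP the reaction energy of the formyl member shifts by -5.7 kcal/mol, the one of the methyl member by -6.5 kcal/mol; that takes the difference from -0.4 kcal/mol to -1.2 kcal/mol: a change of 0.8 kcal/mol.

Within the class (320 counted pairs from 264 reactions), this change of level shifts a reaction energy by 6.2 kcal/mol and the difference within a pair by 0.3 kcal/mol, median sizes; in eight pairs out of ten the difference changes by at most 0.7 kcal/mol; for the 192 pairs that can be ranked at B3LYP-D3(BJ)/def2-SVP, the ranking at B3LYP-D3(BJ)/def2-TZVP is the same in 162, reversed in 1 and too close to call in 29; the pairs counted for the class include this pair.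

Given a further pair from this class, the difference at B3LYP-D3(BJ)/def2-TZVP can be put equal to the one at B3LYP-D3(BJ)/def2-SVP, a rule that is off by 0.7 kcal/mol or less eight times out of ten; in 162 of the 192 ranked pairs the lower member stays the same; for a single reaction energy the median shift is 6.2 kcal/mol: at least twice a difference's 0.3 kcal/mol; agreement between the two settings is counted; the accuracy of either level is a separate matter.

The rule, applied to this pair, misses by 0.8 kcal/mol, outside the 0.7 kcal/mol allowed; at B3LYP-D3(BJ)/def2-SVP no lower member can be named, while at B3LYP-D3(BJ)/def2-TZVP the methyl member lies lower.

How often such an estimate holds was counted on some computed cases of the class; for further cases it may hold less often.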